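`O=[C:4]([N:1]=[N+:9]=[N-:6])[CH2:8]Oc1ccccc1>>[N:6]#[N:9].O=[C:4]=[N:1][CH2:8]Oc1ccccc1`

`O=[C:4]([N:1]=[N+:9]=[N-:6])[CH2:8]Br>>[N:6]#[N:9].O=[C:4]=[N:1][CH2:8]Br`

The two reactions shown share their class: either one, taken from left to right as drawn, is a Curtius rearrangement.

One thing separates the two starting molecules: the phenoxy member has a phenoxy group on C8, and the bromo member has a bromine atom there. On the left-hand side of each reaction stands one molecule, an acyl azide, in which the carbonyl carbon C4 carries C8 and the azide chain N1, N9, N6. On the right-hand side stand two molecules. One is dinitrogen, made of N6 and N9. The other is an isocyanate, with the chain of carbonyl oxygen, C4 and N1, and with C8 on the end of that chain. The bond changes are the same in both reactions. The C8-N1 bond is new on the right. C8-C4 breaks, and N1-N9 breaks. C4-N1, single on the left, rises to a double bond, and N9-N6, double on the left, is a triple bond on the right. The changed group stands directly on C8, an atom whose bonds change. On the left it sits next to C4, and on the right next to N1. In the phenoxy member an oxygen is bonded to C8, with the benzene ring on that oxygen; in the bromo member the bromine is bonded to C8 itself.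

Gas phase and electronic energy are common to the four reaction energies; both reaction energies are defined alike: the difference between the separate, relaxed molecules of the two sides, with the left-hand side subtracted; at neither level is a structure relaxed again: reactants and products stand as optimised at B3LYP-D3(BJ)/def2-SVP; lower means more negative or less positive, and a lower member is named only where the two differ by more than 1.0 kcal/mol.

For the reaction energy at M06-2X/def2-TZVP the calculation returns -56.7 kcal/mol for the phenoxy member and -53.7 kcal/mol for the bromo member; the difference comes to 3.0 kcal/mol, and the lower value belongs to the phenoxy member.

At ωB97M-V/def2-TZVP the phenoxy member shows a reaction energy of -57.0 kcal/mol, the bromo member one of -53.9 kcal/mol; the two differ by 3.1 kcal/mol, with the phenoxy member the lower.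

Run the bromo member's reaction forwards and the phenoxy member's backwards, on paper: the energy of that exchange is the bromo member's reaction energy less the phenoxy member's.

The shifts from M06-2X/def2-TZVP to ωB97M-V/def2-TZVP are -0.3 kcal/mol (the phenoxy member) and -0.2 kcal/mol (the bromo member); the difference reads +3.0 kcal/mol at M06-2X/def2-TZVP and +3.1 kcal/mol at ωB97M-V/def2-TZVP and so changes by 0.1 kcal/mol.

From 203 reactions of this class 297 pairs were formed and counted: this change of level shifts a reaction energy by 0.2 kcal/mol and the difference within a pair by 0.1 kcal/mol, median sizes; in eight pairs out of ten the difference changes by at most 0.3 kcal/mol; a lower member can be named at M06-2X/def2-TZVP in 143 pairs: at ωB97M-V/def2-TZVP the same member is lower in 138, the other in none, and the call is too close in 5; this pair is part of that count.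

Given a further pair from this class, the difference at ωB97M-V/def2-TZVP can be put equal to the one at M06-2X/def2-TZVP, a rule that is off by 0.3 kcal/mol or less eight times out of ten; in 138 of the 143 ranked pairs the lower member stays the same; the 0.1 kcal/mol of a difference compares with 0.2 kcal/mol for a reaction energy on its own: at least double; the counts compare one setting with the other and give no verdict on either level.

The rule, applied to this pair, misses by 0.1 kcal/mol, within the 0.3 kcal/mol allowed; the phenoxy member stays the lower member, at M06-2X/def2-TZVP and at ωB97M-V/def2-TZVP.

How often such an estimate holds was counted on some computed cases of the class; for further cases it may hold less often.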